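`C[C:4]([CH:5]=[CH2:2])=[CH2:1].N#C[C:9]#[C:6]C#N>>C[C:4]1=[CH:5][CH2:2][C:9](C#N)=[C:6](C#N)[CH2:1]1`

`N#C[C:4]([CH:5]=[CH2:2])=[CH2:1].N#C[C:9]#[C:6]C#N>>N#C[C:4]1=[CH:5][CH2:2][C:9](C#N)=[C:6](C#N)[CH2:1]1`

The pair shown is made of two reactions of a single class: from left to right as drawn, a Diels-Alder reaction with an alkyne as the dienophile each time.

The methyl member and the cyano member have the same alkyne on the left-hand side, with a cyano group on each of its carbons C9 and C6, and the same bonds change in both. Beside the alkyne stands a diene whose terminal methylene carbons are C1 and C2 and whose inner carbons are C4 and C5. The right-hand side of each reaction is a single molecule, a ring of six atoms in the sequence C1, C4, C5, C2, C9, C6. That side has two bonds that the left-hand side lacks: C2-C9 and C1-C6 form. C2-C5 drops to a single bond, and C4-C1 drops to a single bond. C5-C4 rises to a double bond. C9-C6, a triple bond on the left-hand side, is a double bond on the right-hand side. The one group that is changed stands on C4: a methyl group in the methyl member, a cyano group in the cyano member. On the left-hand side this group sits on an atom whose bonds change, next to C1, with C5 between C4 and C2. On the right-hand side it sits on the same atom, now a ring carbon at one end of the double bond C5-C4, and C1 is still its neighbour across a single bond.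

A reaction energy is, for both members, the difference between the separate, relaxed molecules of the two sides, left-hand side subtracted from right-hand side; a difference of 1.0 kcal/mol or less is too close to call; above that, the lower reaction energy is the more negative or less positive one; structures are not part of the comparison: reactants and products are the gas-phase ones in both media; the four reaction energies are electronic energies, computed at B3LYP-D3(BJ)/def2-SVP.

For the reaction energy in the gas phase the calculation returns -68.5 kcal/mol for the methyl member and -66.5 kcal/mol for the cyano member; the two differ by 2.0 kcal/mol, with the methyl member the lower.

The methyl member has a reaction energy of -70.3 kcal/mol in a conductor-like polarizable continuum model of toluene, the cyano member one of -68.8 kcal/mol: the methyl member is lower in reaction energy by 1.5 kcal/mol.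

On paper, the cyano member's reaction forwards and the methyl member's backwards add up to an exchange, whose energy is the cyano member's reaction energy less the methyl member's.

On going from the gas phase to the conductor-like model of toluene the reaction energy of the methyl member shifts by -1.8 kcal/mol, the one of the cyano member by -2.3 kcal/mol; with its sign, the difference is +2.0 kcal/mol before and +1.5 kcal/mol after the change, 0.5 kcal/mol apart.

In this class, where 67 pairs of 89 reactions are counted, the median sizes are 0.6 kcal/mol for the shift of a reaction energy and 0.2 kcal/mol for the change of a difference; in eight pairs out of ten the change stays at 0.5 kcal/mol or less; a lower member can be named in the gas phase in 53 pairs: in the conductor-like model of toluene the same member is lower in 48, the other in none, and the call is too close in 5; that count includes this pair.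

Looking ahead to the next pair of this class, no correction is applied: the difference in the gas phase is taken over in the conductor-like model of toluene, and eight times out of ten that misses by 0.5 kcal/mol or less; the lower member stays the lower in 48 of 53 pairs that can be ranked; one reaction energy alone shifts by 0.6 kcal/mol in the median, at least double the 0.2 kcal/mol of a difference; the 0.5 kcal/mol reflects how the differences scatter, not how accurate the continuum model is.

In this pair the difference changes by 0.5 kcal/mol, within the rule's 0.5 kcal/mol; the methyl member stays the lower member, in the gas phase and in the conductor-like model of toluene.

How often such an estimate holds was counted on some computed cases of the class; for further cases it may hold less often.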